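The ring in `CC(=O)OC[C:2]1=[C:7](C(F)(F)F)[O:3][C:5](=[O:9])[C:8]1=[O:1]` has five atoms: C2, C7, O3, C5 and C8. C7 carries a trifluoromethyl group, C2 carries a methylene group with an acetate ester on it, and the neighbours C5 and C8 each carry a carbonyl oxygen, O9 and O1. The step as drawn is `CC(=O)OC[C:2]1=[C:7](C(F)(F)F)[O:3][C:5](=[O:9])[C:8]1=[O:1]>>CC(=O)OC[C:2]([C:7](C(F)(F)F)=[O:3])=[C:8]=[O:1].[C-:5]#[O+:9]`.

The step drawn here, read from left to right, is a loss of carbon monoxide from a furan-2,3-dione to an alpha-oxoketene.

Two bonds break, O3-C5 and C5-C8, so C5 leaves with O9 as carbon monoxide, with C5-O9 rising to a triple bond. The other four ring atoms open into a chain: O3-C7 rises to a double bond, C8-C2 rises to a double bond and C2-C7 drops to a single bond. That leaves a ketene at C8 and a trifluoromethyl ketone at C7.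

From the structures one would expect the trifluoromethyl group to ease the loss of C5 from O3, and the group on C2 would stay a spectator. The forecaster reasoned that opening the ring would help, and that the ketene would still be a less stable group than the lactone carbonyl. The forecaster reasoned that these effects together would set the barrier, and it expected the open side to end above the ring.

How high is the climb? What follows is electronic energy at ωB97M-V/def2-TZVP on geometries from B3LYP-D3(BJ)/def2-SVP in the gas phase wherever nothing else is named, with each barrier counted from the reactant at its lowest located minimum. The step has a 26.5 kcal/mol barrier in electronic energy above the reactant at its lowest located minimum at ωB97M-V/def2-TZVP//B3LYP-D3(BJ)/def2-SVP in the gas phase. The blind forecast of 31.0 kcal/mol for the barrier in electronic energy above the reactant at its lowest located minimum at ωB97M-V/def2-TZVP//B3LYP-D3(BJ)/def2-SVP in the gas phase lies 4.5 kcal/mol over the calculated value.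

The path has a starting point of its own, the minimum at its reactant end, and from there the calculation finds a 26.5 kcal/mol barrier in electronic energy above the minimum at the reactant end of the path at ωB97M-V/def2-TZVP//B3LYP-D3(BJ)/def2-SVP in the gas phase.

Now for the choice of method. Keeping the structures of the saddle point and of the minima on both sides as B3LYP-D3(BJ)/def2-SVP gave them, the barrier in electronic energy above the reactant at its lowest located minimum in the gas phase is 26.8 kcal/mol at B3LYP-D3(BJ)/def2-SVP, 25.4 kcal/mol at B3LYP-D3(BJ)/6-31G(d), 23.0 kcal/mol at B3LYP-D3(BJ)/def2-TZVP, 28.6 kcal/mol at ωB97X-D/def2-TZVP and 26.5 kcal/mol at ωB97M-V/def2-TZVP. Swapping the basis set alone gives two shifts: set against B3LYP-D3(BJ)/def2-SVP, B3LYP-D3(BJ)/6-31G(d)//B3LYP-D3(BJ)/def2-SVP lowers the barrier, counted from the reactant at its lowest located minimum, by 1.4 kcal/mol, both in electronic energy in the gas phase; and set against B3LYP-D3(BJ)/def2-SVP, B3LYP-D3(BJ)/def2-TZVP//B3LYP-D3(BJ)/def2-SVP lowers the barrier, counted from the reactant at its lowest located minimum, by 3.8 kcal/mol, both in electronic energy in the gas phase. With a change of functional as well, set against B3LYP-D3(BJ)/def2-SVP, ωB97X-D/def2-TZVP//B3LYP-D3(BJ)/def2-SVP raises the barrier, counted from the reactant at its lowest located minimum, by 1.8 kcal/mol, both in electronic energy in the gas phase.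

Last comes the surrounding medium, with two models for each of two solvents. Going from the gas phase to a conductor-like polarizable continuum model of toluene at B3LYP-D3(BJ)/def2-SVP, in electronic energy, moves the barrier, counted from the reactant at its lowest located minimum, by 1.0 kcal/mol, which counts as about the same. With the other model of that solvent, going from the gas phase to the SMD (solvation model based on density) continuum model of toluene at B3LYP-D3(BJ)/def2-SVP, in electronic energy, raises the barrier, counted from the reactant at its lowest located minimum, by 2.0 kcal/mol. For the second solvent, going from the gas phase to a conductor-like polarizable continuum model of acetonitrile at B3LYP-D3(BJ)/def2-SVP, in electronic energy, raises the barrier, counted from the reactant at its lowest located minimum, by 1.8 kcal/mol. With its other model, going from the gas phase to the SMD (solvation model based on density) continuum model of acetonitrile at B3LYP-D3(BJ)/def2-SVP, in electronic energy, raises the barrier, counted from the reactant at its lowest located minimum, by 3.1 kcal/mol.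

Where does the step lead? The path closes with a 6.2 kcal/mol reaction energy in electronic energy between the minima at the two ends of the path at ωB97M-V/def2-TZVP//B3LYP-D3(BJ)/def2-SVP in the gas phase. The same path carries a 13.1 kcal/mol reaction energy in electronic energy between the minima at the two ends of the path at B3LYP-D3(BJ)/def2-SVP in the gas phase. The step shows a 7.6 kcal/mol reaction energy in electronic energy between the separate, relaxed molecules of the two sides at ωB97M-V/def2-TZVP//B3LYP-D3(BJ)/def2-SVP in the gas phase. The blind forecast of 4.0 kcal/mol for the reaction energy in electronic energy between the separate, relaxed molecules of the two sides at ωB97M-V/def2-TZVP//B3LYP-D3(BJ)/def2-SVP in the gas phase lies 3.6 kcal/mol under the calculated value.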